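Which groups sit on the reacting atoms in `C[C:8](=[O:7])[O:1][C@H:9](c1cccc(F)c1)[CH3:6]>>C[C:8]([OH:7])=[O:1].Fc1cccc([CH:9]=[CH2:6])c1`? C9 is a stereocentre and bears four different groups: a hydrogen, the ester oxygen O1, the methyl carbon C6 and a benzene ring with a fluorine meta to the point of attachment. C6 carries three hydrogens, one of which is H6. O1 links C9 to the carbonyl carbon C8, whose double bond runs to O7, and C8 also carries a methyl group.

What kind of step is this? As drawn, from left to right, this step is an ester pyrolysis (syn elimination of an acid from a carboxylic or carbonic ester).

Which bonds break? There are two: C9-O1, which takes the ester oxygen off the benzylic carbon, and H6-C6, which takes a hydrogen off the methyl group. The fluorine, the benzene ring and the methyl group on C8 take no part in any bond change.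

Where does H6 end up? H6-O7 forms, on the carbonyl oxygen and not on O1, the oxygen that was bonded to C9. C8-O7 drops to a single bond, and O1-C8 rises to a double bond. In the acid `C[C:8](=[O:1])[OH:7]`, O1 is now the carbonyl oxygen and O7 is the hydroxyl oxygen.

What becomes of the two carbons? C6-C9 rises to a double bond, and the stereocentre at C9 is gone. C9 now bears its hydrogen and the ring, C6 two hydrogens, in the alkene `C=Cc1cccc(F)c1`.

Which atoms make up the ring of the reacting atoms? At the saddle point H6, C6, C9, O1, C8 and O7 form a ring of six atoms.

Electronic energies in the gas phase, barriers from the reactant at its lowest located minimum; both levels on geometries from B3LYP-D3(BJ)/def2-SVP. The barrier of this step: 43.8 kcal/mol at B3LYP-D3(BJ)/def2-SVP; 50.0 kcal/mol at ωB97M-V/def2-TZVP; the move, +6.2 kcal/mol. Of its class 95 steps are computed alike: for them that move has a median of +4.6 kcal/mol, and eight of ten lie between +3.4 kcal/mol and +6.2 kcal/mol: this step lies at the upper edge of that span. Add the class's median to a barrier at B3LYP-D3(BJ)/def2-SVP: in eight of ten or more of these steps the sum lay within 1.6 kcal/mol of the barrier at ωB97M-V/def2-TZVP; on a next step of the class allow for as much. On this step itself 43.8 kcal/mol with the median added gives 48.4 kcal/mol, 1.6 kcal/mol from the 50.0 kcal/mol at ωB97M-V/def2-TZVP: within that allowance; without the median added the miss is 6.2 kcal/mol; this step is one of the 95 steps counted.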